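Student: What does the saddle point look like when the amine `C[NH:1]CC(N)=O` adds its N1-H1 bond to `[N:4]#[N:3]`, and how high is the barrier?

The forecaster thought at once of how inert the two-nitrogen partner should be. It reasoned that the triple bond would be very strong, that its empty orbitals would lie high, and that nothing in it would draw in the lone pair on N1. The forecaster argued that the product would trade one pi bond and a strong bond from nitrogen to hydrogen for a weak single bond between nitrogens and a new bond from nitrogen to hydrogen. Sharing of the N1 lone pair with the new double bond was expected to recover only part of that loss. The forecaster reasoned further that the small ring of reacting atoms would add a penalty, because the two-nitrogen unit would have to bend and H1 would have to shift at a poor angle. From these two costs it guessed its barrier. The methyl group and the amide-bearing arm on N1 were expected to matter little. The forecaster judged that a step so costly in energy should have a late transition state. It expected the bond from N1 to N4 to be largely made there. H1 was expected to sit between its two nitrogens, somewhat nearer N3.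

Now let me read the drawn structures with you. The whole step is `C[NH:1]CC(N)=O.[N:4]#[N:3]>>C[N:1](CC(N)=O)/[N:4]=[N:3]\[H]`. In the reactants H1 is bonded to N1, and N4 and N3 share a triple bond. In the product `[H]/[N:3]=[N:4]\[N:1](C)CC(N)=O` N1 is bonded to N4, the former H1 is bonded to N3, and N4 and N3 are drawn with a double bond. N1-N4 forms, N3-H1 forms, and N1-H1 breaks. At the transition state the reacting atoms N1, N4, N3 and H1 make a ring of four atoms.

The energies are electronic energies at B3LYP-D3/TZVP in the gas phase, each side as the set optimised it, each molecule on its own: the energies and the saddle point come from the RGD1 data set, which assigned the saddle point to this reaction with a trained classifier and reports no path followed from it at a DFT level. Ours are the bond orders (Wiberg, IAO basis) and the IAO charges, at B3LYP-D3(BJ)/def2-SVP on the set's geometries.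

Take the hydrogen and its new partner to begin with. The optimised saddle point has N3-H1 measuring 1.17 Å at the transition state, and the forecast of 1.25 Å for N3-H1 came out 0.08 Å too long, which counts as a hit. The bond that H1 gives up appears as N1-H1 measuring 1.63 Å. Between the amine nitrogen and its new neighbour the geometry shows N1-N4 measuring 1.99 Å. On that distance, the forecast of 1.55 Å for N1-N4 came out 0.44 Å too short.

The bond orders describe the same picture in another way. The bond order of N3-H1 at the transition state, 0.60, and that of N1-N4, 0.58, are about the same. Beside them stand N1-H1 with a bond order of 0.30 at the transition state and N4-N3 with a bond order of 2.35. As shares of each bond's change, N3-H1 stands at 66% of its change in bond order, N1-H1 stands at 67% of its change in bond order, and N1-N4 stands at 50% of its change in bond order. On average the three forming and breaking bonds stand at 61% of their change in bond order. The blind forecast that the transition state would be late holds: the saddle point is late.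

That leaves the energies. For the product side the calculation gives a 58.3 kcal/mol reaction energy. The way back has a 34.9 kcal/mol reverse barrier above the product. The forward step has a barrier above the separate reactants that comes to 93.2 kcal/mol, and the blind forecast of 80.0 kcal/mol for the barrier came out 13.2 kcal/mol too low.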